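`Br[C:8]#[N+:4][O-:2].O=C1CCC[CH:9]=[C:1]1Cl`

The ring in which the bonds change has five atoms: C8, N4 and O2 of the nitrile oxide, and C1 and C9 of the cyclic enone. The nitrile oxide, `Br[C:8]#[N+:4][O-:2]`, is an unbranched chain of four heavy atoms. O2 carries a formal negative charge, N4 carries a formal positive charge, and C8 is triply bonded to N4 and bears a bromine atom. The cyclic enone, `O=C1CCC[CH:9]=[C:1]1Cl`, has a six-membered carbon ring made up of a carbonyl carbon, three methylene groups, C9 and C1. C1 bears a chlorine atom and is bonded to the carbonyl carbon. C9 bears one hydrogen atom and is bonded to a methylene group. C1 and C9 are joined by the ring's double bond.

Two new bonds form in this step: C8-C1 joins the bromine-bearing carbon to the chlorine-bearing carbon, and O2-C9 joins the oxygen to the hydrogen-bearing carbon. C1-C9 drops to a single bond, and C8-N4 goes from the triple bond drawn in the reactant to the double bond drawn in the product. The product is `O=C1CCC[C@H:9]2[O:2][N:4]=[C:8](Br)[C@@:1]12Cl`, which carries no formal charges. Its new five-membered ring runs from C1 through C8, N4, O2 and C9 and back to C1, and it shares the atoms C1 and C9 with the six-membered carbon ring. The bromine atom stays on C8, which now lies in the new ring. The chlorine atom stays on C1, whose other three neighbours are C8, C9 and the carbonyl carbon. The hydrogen atom stays on C9, which also holds O2 and a methylene group. The carbonyl group and the three methylene groups stand unchanged in the six-membered ring.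

A card of this reaction's class is counted over 51 reactions that we have computed ourselves, each with a path that joins its two ends; each is, as drawn, a 1,3-dipolar cycloaddition of a nitrile oxide to an alkene; all of them pair a nitrile oxide with a cyclic enone, and vary in the group on the nitrile oxide's carbon and in the group on the double-bond carbon beside the carbonyl carbon of the cyclohexenone. The level is ωB97M-V/def2-TZVP//B3LYP-D3(BJ)/def2-SVP in the gas phase, the energies are electronic, and a barrier counts from the separated molecules. On the card the middle eight tenths of the barriers run from 8.6 kcal/mol to 14.5 kcal/mol, around a median of 12.2 kcal/mol. The card's test on itself: each member is left out in turn and given the median of the others; the mean absolute error is 2.0 kcal/mol, and 57% of the estimates lie within two kcal/mol. This reaction's own estimate, made without it, is 12.2 kcal/mol. Calculated, the barrier is 8.9 kcal/mol. Against the card's middle eight tenths this barrier lies inside the span. At 3.3 kcal/mol too high, the estimate's miss is larger than the card's mean error of 2.0 kcal/mol. At the saddle point, C8-C1 measures 2.12 Å to 2.28 Å in eight of ten of the card's reactions, 2.21 Å by the card's estimate and 2.27 Å in the calculation; O2-C9 measures 2.20 Å to 2.56 Å in eight of ten of the card's reactions, 2.33 Å by the card's estimate and 2.21 Å in the calculation. Judged by how far the bond changes have come, the transition state is early.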